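One new bond has to be made in `CC(C)/[N:5]=[C:2](\C)[N-:3][N+:6]#[C:9]c1ccccc1F>>CC(C)[n:5]1[c:2](C)[n:3][n:6][c:9]1-c1ccccc1F`: C9-N5 forms, and the drawing shows no bond that breaks. As drawn, from left to right, this step is a ring closure of an N-imidoyl nitrile imine to a 4H-1,2,4-triazole. In the reactant, N5 carries the isopropyl group and is doubly bonded to C2. C2 bears the methyl group and a single bond to N3. N3 carries the negative formal charge and N6 the positive one, and N6 is triply bonded to C9, which holds the fluorophenyl ring. The product carries no formal charge, and its five-membered ring holds three nitrogens and two carbons. The triple bond C9-N6 and the double bond C2-N5 of the reactant are both ring bonds of the product, as is N3-C2.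

The saddle point between these two structures and the minima on both sides were optimised at B3LYP-D3(BJ)/def2-SVP. Every other level discussed in this case is a single point on those geometries, with the structures left as they are. The discussion concerns this one saddle point, and it carries no verdict on which level is right. How high is the barrier to closing C9-N5 at each level? How large is the reaction energy at each? And how far does each barrier stand from the value at the geometry's own level?

One convention applies throughout: unless something else is named, an energy here is an electronic energy at B3LYP-D3(BJ)/def2-SVP in the gas phase and a barrier is counted from the reactant at its lowest located minimum.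

The geometry's own level serves as the reference, with a barrier of 4.6 kcal/mol at B3LYP-D3(BJ)/def2-SVP in the gas phase, in electronic energy, above the reactant at its lowest located minimum. The first single point gives a barrier of 5.7 kcal/mol at B3LYP/6-31G(d)//B3LYP-D3(BJ)/def2-SVP in the gas phase, in electronic energy, above the reactant at its lowest located minimum. The next single point gives a barrier of 6.2 kcal/mol at M06-2X/def2-TZVP//B3LYP-D3(BJ)/def2-SVP in the gas phase, in electronic energy, above the reactant at its lowest located minimum. The remaining single point comes to a barrier of 3.8 kcal/mol at ωB97M-V/def2-TZVP//B3LYP-D3(BJ)/def2-SVP in the gas phase, in electronic energy, above the reactant at its lowest located minimum.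

Now the reaction energies, in the same order of levels. The reference stands at a reaction energy of -54.7 kcal/mol at B3LYP-D3(BJ)/def2-SVP in the gas phase, in electronic energy, between the reactant and the product, each at its lowest located minimum. The first single point gives a reaction energy of -52.6 kcal/mol at B3LYP/6-31G(d)//B3LYP-D3(BJ)/def2-SVP in the gas phase, in electronic energy, between the reactant and the product, each at its lowest located minimum. The next one gives a reaction energy of -58.7 kcal/mol at M06-2X/def2-TZVP//B3LYP-D3(BJ)/def2-SVP in the gas phase, in electronic energy, between the reactant and the product, each at its lowest located minimum. The remaining one comes to a reaction energy of -63.1 kcal/mol at ωB97M-V/def2-TZVP//B3LYP-D3(BJ)/def2-SVP in the gas phase, in electronic energy, between the reactant and the product, each at its lowest located minimum.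

What remains is the distance of each barrier from the reference, taken level by level in the same order. For the first single point, going from B3LYP-D3(BJ)/def2-SVP to B3LYP/6-31G(d)//B3LYP-D3(BJ)/def2-SVP, in electronic energy in the gas phase, raises the barrier, counted from the reactant at its lowest located minimum, by 1.1 kcal/mol. For the next, going from B3LYP-D3(BJ)/def2-SVP to M06-2X/def2-TZVP//B3LYP-D3(BJ)/def2-SVP, in electronic energy in the gas phase, raises the barrier, counted from the reactant at its lowest located minimum, by 1.6 kcal/mol. For the remaining one, going from B3LYP-D3(BJ)/def2-SVP to ωB97M-V/def2-TZVP//B3LYP-D3(BJ)/def2-SVP, in electronic energy in the gas phase, moves the barrier, counted from the reactant at its lowest located minimum, by 0.8 kcal/mol: the two values count as about the same.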